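`C/[CH:8]=[CH:6]/[CH:2]=[CH:5]/CO.C[CH:4]=[O:9]>>C[C@H:8]1[CH:6]=[CH:2][C@@H:5](CO)[O:9][C@@H:4]1C`

`C/[CH:8]=[CH:6]/[CH:2]=[CH:5]/CO.FC(F)(F)[CH:4]=[O:9]>>C[C@@H:8]1[CH:6]=[CH:2][C@H:5](CO)[O:9][C@H:4]1C(F)(F)F`

Taken from left to right as drawn, the one reaction is a hetero-Diels-Alder reaction of a diene with a heterodienophile and so is the other.

The left-hand side of the methyl member and of the trifluoromethyl member holds the same diene: a chain of four carbons, C8, C6, C2 and C5, with double bonds between C8 and C6 and between C2 and C5, a methyl group on C8 and a hydroxymethyl group on C5. Its partner on that side is an aldehyde, with a double bond between C4 and O9. The right-hand side of each member is one molecule, a six-membered ring of C8, C6, C2, C5, O9 and C4. Two bonds form: C8-C4 and C5-O9 are new on the right-hand side. The double bonds of the left-hand side are gone: C8-C6 drops to a single bond, C2-C5 drops to a single bond and C4-O9 drops to a single bond. C6-C2, a single bond on the left-hand side, rises to a double bond. The one group that is changed sits on C4: the methyl member carries a methyl group there, the trifluoromethyl member a trifluoromethyl group. On each side of each reaction that group is bonded directly to C4, an atom whose bonds change, in the aldehyde as in the ring.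

Lower means more negative or less positive, and a lower member is named only where the two differ by more than 1.0 kcal/mol; structures are not part of the comparison: reactants and products are those of B3LYP-D3(BJ)/def2-SVP, and so are the harmonic frequencies; the reaction energies compared come from the single level B3LYP-D3(BJ)/def2-SVP, for the gas phase; one definition serves both members: right-hand side less left-hand side, taken between the separate, relaxed molecules of the two sides; free energy is meant at 298.15 K, with each molecule as an ideal gas at 1 atm; two molecules end as one in both reactions: translation and rotation are given up for vibration, a loss of entropy that the free energy counts and the electronic energy does not. For the reaction energy in electronic energy the calculation returns -26.1 kcal/mol for the methyl member and -35.9 kcal/mol for the trifluoromethyl member; the difference comes to 9.8 kcal/mol, and the lower value belongs to the trifluoromethyl member. The reaction energies in free energy are -6.1 kcal/mol (the methyl member) and -15.7 kcal/mol (the trifluoromethyl member), so that the trifluoromethyl member lies 9.6 kcal/mol lower. The difference, the trifluoromethyl member's reaction energy less the methyl member's, is what a formal exchange would cost or give: the trifluoromethyl member's reaction forwards together with the methyl member's backwards. The step from electronic energy to free energy changes the reaction energy of the methyl member by +20.0 kcal/mol and that of the trifluoromethyl member by +20.2 kcal/mol; with its sign, the difference is -9.8 kcal/mol before and -9.6 kcal/mol after the change, 0.2 kcal/mol apart. For 479 pairs from 470 reactions of the class, a pair's difference changes by a median of 0.3 kcal/mol, against 18.9 kcal/mol for a reaction energy alone, both as sizes; in eight pairs out of ten the change is 0.7 kcal/mol or less; a lower member can be named in electronic energy in 337 pairs: in free energy the same member is lower in 317, the other in none, and the call is too close in 20; that count includes this pair. For one more pair from the class, the difference in free energy can be put equal to the one in electronic energy, a rule that is off by 0.7 kcal/mol or less eight times out of ten; of the 337 ranked pairs the ranking survives in 317; one reaction energy alone shifts by 18.9 kcal/mol in the median, at least double the 0.3 kcal/mol of a difference; the 0.7 kcal/mol reflects how the differences scatter, not how accurate the harmonic treatment is. Carried over unchanged, this pair's difference would be off by 0.2 kcal/mol, within the 0.7 kcal/mol allowed; the ranking is the same both times: the trifluoromethyl member lies lower in electronic energy and in free energy.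

How often such an estimate holds was counted on some computed cases of the class; for further cases it may hold less often.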